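`C(O)(=O)[C@H:6]1[N:4]([C:3]([C@@H:1](S(=O)([C@@H](C(=O)O)CCc2ccccc2)=O)C)=[O:5])[CH2:2]CC1`

Start with what holds still, and you will find plenty: the five-membered ring around N4, the sulfonyl group on C1, the two carboxylic acids and the phenyl ring at the end of its chain keep every bond through this step. Look at the drawing, which serves for start and end alike: `C(O)(=O)[C@H:6]1[N:4]([C:3]([C@@H:1](S(=O)([C@@H](C(=O)O)CCc2ccccc2)=O)C)=[O:5])[CH2:2]CC1`. Find the carbonyl carbon C3, bonded to O5, to C1 and to the ring nitrogen N4; the moving part is C3-N4. What kind of motion is that? What happens here is a rotation about the bond from carbon to nitrogen of a tertiary amide. Now keep your eye on the two ring carbons bonded to N4: C2, a plain methylene, and C6, which carries the ring acid. Which of them faces the carbonyl oxygen? In the form it leaves C6 stands on the side of O5, and in the form it reaches C2 does. The neural network potential OrbMol v2 provided the energies and coordinates.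

The forecaster, with only the drawing and the motion in view, took the barrier to be essentially the price of breaking the overlap between the nitrogen lone pair and the carbonyl. The sulfonyl group on C1 withdrew electrons, the forecaster reasoned, which made C3 hungrier for that lone pair and ought to push the barrier up. Against this, the branched C1 was crowded against C2 in the planar start, and the forecaster judged that the saddle relieved part of that crowding and lowered the barrier. The ring acid counted too, for once N4 pyramidalised, its lone pair was free to accept a hydrogen bond from the neighbouring acid proton, a noticeable gain in vacuum. The forecaster then allowed that the start might hold an internal hydrogen bond of its own, to O5 or a sulfonyl oxygen, which offset part of that gain. Weighing all this, the forecaster settled a little below the cost of a plain tertiary amide and pictured the axis stretching as single-bond character took over at a pyramidal nitrogen.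

Now set that forecast beside the calculation. How much does the turn cost? The scale is gas-phase electronic energy, from the starting minimum. The turn passes over a 16.4 kcal/mol barrier. The path was followed from a single starting conformer. The guess for the barrier, 17.5 kcal/mol, was 1.1 kcal/mol too high. And how do the two ends compare? End minus start is 0.1 kcal/mol, too little to call one the lower. What stands behind these figures? The potential imitates ωB97M-V/def2-TZVPD.

What happens to the axis on the way? At the saddle point C3-N4 stands at 1.42 Å; it is 1.35 Å in the form it leaves and 1.35 Å in the form it reaches. The forecast of 1.44 Å for the axis at the saddle point was 0.02 Å too long. What about the geometry at N4? In the form it leaves the total of the bond angles around N4 is 360°, at the saddle point about 340°, in the form it reaches 359°. How do the ring carbons travel around the axis? In the form it leaves the torsion O5-C3-N4-C2 is about -175°, at the saddle point 62°, in the form it reaches about -5°. At the saddle point the dihedral angle O5-C3-N4-C6 comes to -66°; it is about 0° in the form it leaves and about -170° in the form it reaches. At the transition state C6 and C2 straddle the carbonyl plane and lean toward O5. And the carbonyl bond itself? At the saddle point C3-O5 comes to 1.20 Å; it is 1.23 Å in the form it leaves and 1.22 Å in the form it reaches. C3-C1 is 1.53 Å at all three points. Just one of the two paths over the top was computed.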